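Question: for the step `c1cc([C:10]2=[CH:1][CH2:8][CH:5]=[CH:9][CH2:3]2)ccn1>>c1cc(-[c:10]2[cH:3][cH:9][cH:5][cH:8][cH:1]2)ccn1.[H][H]`, how high is the barrier, how long are the two breaking carbon-hydrogen bonds at the transition state, and how far has the step come there?

The forecaster pictured one concerted stage on seeing the two structures, with H8 and H3 leaving the ring as the bond between them formed. The step drawn here, read from left to right, is a loss of dihydrogen from a cyclohexa-1,4-diene to an arene. The ring of the reactant has six atoms. C10 bears the pyridyl group and is double-bonded to C1, and C5 is double-bonded to C9. C3 lies between C10 and C9, and C8 lies between C1 and C5, so the two carbons that lose hydrogen stand opposite each other across the ring. H3 sits on C3 and H8 on C8. Each of the two carbons keeps its other hydrogen. In the product the ring is an arene joined through C10 to the pyridyl group, and H3 and H8 have left as one molecule of dihydrogen.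

The forecaster pictured the two hydrogens leaning toward each other across that ring. It reasoned that this arrangement would cost energy and that the gain from the new arene ring would arrive only once both carbon-hydrogen bonds had stretched. It expected the pyridyl group on C10 to change the barrier only slightly and to bring it a touch below that of the bare ring. The forecaster mistakenly reasoned that the group could take up a little negative charge at the neighbouring C3 as H3 departed, although the group sits on the middle carbon of the allyl unit C3-C10-C1 and can act on such a charge only inductively. It therefore expected H3-C3 to be stretched slightly beyond C8-H8 at the transition state. The forecaster judged that both stretched carbon-hydrogen bonds and a hydrogen-hydrogen distance close to a bonded value would make the saddle point central.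

What the calculation finds can now be taken item by item, beginning with the lengths of the two bonds to hydrogen. The optimised reactant has H3-C3 at 1.11 Å at the reactant end of the path and C8-H8 at 1.11 Å. Moving on along the path, the calculation has H3-C3 at 1.50 Å at the transition state. The forecast of 1.48 Å for H3-C3 came out 0.02 Å too short, which counts as a hit. For the bond on the opposite ring carbon, the calculation has C8-H8 at 1.51 Å. The forecast of 1.44 Å for C8-H8 came out 0.07 Å too short, which counts as a hit. H3-C3 at the transition state, 1.50 Å, and C8-H8, 1.51 Å, are about the same. Between the two departing hydrogens the new bond appears with H3-H8 at 1.03 Å at the transition state, and the finished dihydrogen has H3-H8 at 0.76 Å at the product end of the path.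

The next question is the height of the climb from the diene to that structure. Unless something else is named, an energy here is an enthalpy at ωB97M-V/def2-TZVP on geometries from B3LYP-D3(BJ)/def2-SVP in the gas phase, and a barrier is counted from the minimum at the reactant end of the path. For the step as a whole, the calculation has a reaction energy in enthalpy between the minima at the two ends of the path at ωB97M-V/def2-TZVP//B3LYP-D3(BJ)/def2-SVP in the gas phase that comes to -5.1 kcal/mol. For the climb itself, the computed answer is a barrier in enthalpy above the minimum at the reactant end of the path at ωB97M-V/def2-TZVP//B3LYP-D3(BJ)/def2-SVP in the gas phase that comes to 44.3 kcal/mol. The blind forecast of 43.0 kcal/mol for the barrier in enthalpy above the minimum at the reactant end of the path at ωB97M-V/def2-TZVP//B3LYP-D3(BJ)/def2-SVP in the gas phase came out 1.3 kcal/mol too low, which counts as a hit.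

That leaves the look of the transition state, bond by bond. The charges are IAO charges and the bond orders are of Wiberg's kind, in the IAO basis, at B3LYP-D3(BJ)/def2-SVP. The path runs in one stage. The two breaking bonds show a bond order of 0.47 for H3-C3 at the transition state and a bond order of 0.45 for C8-H8, and the new bond between the hydrogens shows a bond order of 0.42 for H3-H8. The bond order of H3-C3 at the transition state, 0.47, and that of C8-H8, 0.45, are about the same. The ring atoms between the two carbons take part as well, and their bonds are the next thing to read. The two ring bonds from C3 carry a bond order of 1.20 for C3-C9 at the transition state and a bond order of 1.16 for C3-C10. The two ring bonds from C8 carry a bond order of 1.19 for C5-C8 and a bond order of 1.20 for C8-C1. The remaining two ring bonds carry a bond order of 1.70 for C9-C5 and a bond order of 1.62 for C1-C10. On progress, H3-C3 stands at 50% of its change in bond order, and C8-H8 stands at 51% of its change in bond order. For the new bond, H3-H8 stands at 42% of its change in bond order. Along the path C8-H8 and H3-C3 change together, and C8-H8 and H3-C3 are about equally far along at the transition state. The three forming and breaking bonds have made 48% of their change in bond order on average at the transition state. The blind forecast that the transition state would be central holds: this is a central transition state.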